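`COC1=CC(=O)C(C)=C(C[C:7](C)=[O:3])C1=O.[IrH+:1]<-1<-2<-3<-45(<-[cH]6[cH-]1[cH]2[cH]4[cH]63)<-[NH:6](C)CC[O:2]5>>COC1=CC(=O)C(C)=C(C[C@@H:7](C)[OH:3])C1=O.[Ir+:1]<-1<-2<-3<-45(<-[cH]6[cH]1[cH]2[cH]4[cH-]36)[N:6](C)CC[O:2]5`

Begin at the methoxy group on the quinone ring, pass the ring carbonyl and the ring methyl, and leave by the methylene to C7, the ketone carbon, which carries a methyl and O3. Across the way sits Ir1, holding H1, a ring of carbons, N6 and O2; N6 carries H6 and a methyl, and a carbon chain ties N6 to O2. The ligands of Ir1 at the start include cyclopentadienyl and an amino alkoxide. The whole is neutral, as the charges drawn on the metal and on its ring cancel. The step is the reduction of a carbonyl group by an iridium hydride and the amine bound beside it. In the drawing C7-H1 and O3-H6 form, and Ir1-H1 and N6-H6 break. The source of the energies and coordinates is the neural network potential OrbMol v2. The two molecules lie together as one complex at the start and at the end.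

The forecaster had the drawing, the kind of step, the method and a note on the starting form, and no number. The forecaster pictured a concerted, outer-sphere delivery, with H1 passing from the metal to C7 while the acidic proton H6 passed from N6 to O3 through a six-membered ring. It took the start to be already held together by a hydrogen bond from N6-H6 to O3, leaving little of the barrier to come from bringing the partners together. The forecaster judged the hydride electron-rich, pushed by the small cyclopentadienyl ring and the strongly donating alkoxide at O2, which could later donate into the vacant site of the amido product. The ketone, with its methyl and methylene neighbours, seemed only a moderate electrophile, as the quinone ring offered mild inductive pull and no conjugation, and this pointed to a modest barrier with hydride transfer leading and proton transfer lagging. Making an alcohol from a carbonyl seemed favourable, but breaking the metal-hydride and nitrogen-proton bonds seemed to cost about as much, and a hydrogen bond from the product alcohol offset only part of that, leaving the net change slightly uphill. At the saddle point it pictured the metal-hydrogen bond as moderately stretched, with C7-H1 still long.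

OrbMol v2 approximates ωB97M-V/def2-TZVPD; a small network taught at that level on similar steps corrected the electronic energies. Zero-point energy is not part of the electronic energies, and a hydrogen moves in this step. Numbers mean gas-phase electronic energy, measured from the first minimum. The computation yields a saddle point 22.9 kcal/mol above the start. Just one starting arrangement and conformer of the partners was followed. The guess for the barrier, 11.0 kcal/mol, lay 11.9 kcal/mol too low. The end lies 6.9 kcal/mol above the start. For the end minus the start the forecast came to 3.0 kcal/mol, 3.9 kcal/mol too low. Only this one step of the cycle was calculated.

Now the atoms. The hydride still bridges metal and carbon at the saddle point, nearer to carbon, while the proton is on the move. Ir1-H1 is 1.58 Å at the start and 1.87 Å at the saddle. The guess for Ir1-H1 at the saddle, 1.73 Å, ended up 0.14 Å too short. C7-H1 passes from 1.23 Å at the transition state to 1.09 Å at the end. The guess of 1.55 Å for C7-H1 at the saddle point was 0.32 Å too long. N6-H6 is 1.02 Å at the start and 1.21 Å at the saddle. The saddle-point length of O3-H6 is left out, as the method fixes it less well. O3-H6 is 0.97 Å at the end. O3-C7 stands at 1.33 Å at the transition state, against 1.21 Å at the start and 1.42 Å at the end. At the transition state Ir1-N6 comes to 2.08 Å; it is 2.14 Å at the start and 1.93 Å at the end. Ir1-O2 moves from 2.05 Å at the start to 2.01 Å at the saddle point and to 1.97 Å at the end. The angle Ir1-H1-C7 is 145° in the transition state.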